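The pentafluoroethyl member: `C[C@:8](C(F)(F)C(F)(F)F)([CH2:4][CH:7]=[CH2:9])[CH:3]=[CH2:1]>>C/[C:8](C(F)(F)C(F)(F)F)=[CH:3]\[CH2:1][CH2:9][CH:7]=[CH2:4]`. The fluoro member: `C[C@:8](F)([CH2:4][CH:7]=[CH2:9])[CH:3]=[CH2:1]>>C/[C:8](F)=[CH:3]\[CH2:1][CH2:9][CH:7]=[CH2:4]`. The two reactions drawn here belong to one class: read from left to right, each is a Cope rearrangement.

Same in both the pentafluoroethyl member and the fluoro member: the reacting atoms form one open chain of six carbons, in the order C1, C3, C8, C4, C7, C9, with a double bond at each end, C3-C1 and C9-C7. So each reactant is an open-chain diene. C8 carries no hydrogen; its four neighbours are C3, C4, a methyl group and the group that varies. Bond changes, once for both: C9-C1 forms and C4-C8 breaks. C8-C3 rises to a double bond, and so does C7-C4. C3-C1 drops to a single bond, and so does C9-C7. The one change is the group on C8. The pentafluoroethyl member has a two-carbon chain there, a carbon with two fluorines attached to C8 and a carbon with three fluorines at the end. The fluoro member has one fluorine atom there. Either way the group sits directly on an atom of the breaking bond C4-C8. Each product is again an open-chain diene: C7-C4 is a terminal double bond, C9 and C1 are the two methylene links, and C8-C3 is a double bond with the methyl group and the varied group on C8.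

The barriers are given in electronic energy, all of them at B3LYP-D3(BJ)/def2-SVP; the geometries come from the gas phase for both media; a gap is called only where it is larger than 1.0 kcal/mol; either member's barrier starts from the reactant at its lowest located minimum. In the gas phase, the pentafluoroethyl member has a barrier of 27.7 kcal/mol and the fluoro member one of 33.5 kcal/mol; the gap is 5.8 kcal/mol, and the lower barrier is the pentafluoroethyl member's. In a conductor-like polarizable continuum model of toluene one finds a barrier of 27.8 kcal/mol for the pentafluoroethyl member and of 33.8 kcal/mol for the fluoro member; the pentafluoroethyl member's is the lower by 6.0 kcal/mol. The pentafluoroethyl member's barrier moves by +0.1 kcal/mol from the gas phase to the conductor-like model of toluene, the fluoro member's by +0.3 kcal/mol; the gap, the fluoro member's barrier less the pentafluoroethyl member's, goes from +5.8 kcal/mol to +6.0 kcal/mol: a move of 0.2 kcal/mol. Taking the counted pairs of the class together, 254 pairs of 197 reactions, the same change of medium moves a barrier by 0.1 kcal/mol in the median and a pair's gap by 0.1 kcal/mol, sizes without sign; eight of ten gaps move by 0.3 kcal/mol or less; the order that is called in the gas phase, in 154 pairs, stands in the conductor-like model of toluene in 150, is turned round in none and is too close to call in 4; this pair is among those counted. For a further pair of this class, the estimate of the gap in the conductor-like model of toluene is the gap in the gas phase, to within 0.3 kcal/mol in eight cases of ten; a barrier's own median move, 0.1 kcal/mol, does not exceed a gap's 0.1 kcal/mol; what is counted is what the change of medium does to a pair's gap, not the error of the continuum model. This pair's own move of the gap, 0.2 kcal/mol, lies within the 0.3 kcal/mol that covers eight cases of ten; the order of the two holds, with the pentafluoroethyl member the lower in the gas phase as in the conductor-like model of toluene.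

How often such an estimate holds was counted on some computed cases of the class; for further cases it may hold less often.

The gas-phase barriers are better taken from ωB97M-V/def2-TZVP, which on the same geometries gives 34.7 kcal/mol for the pentafluoroethyl member and 39.9 kcal/mol for the fluoro member.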